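The forecaster reasoned that this would be a plain pair, an unactivated alkyne meeting an ordinary azide. The reaction as drawn is `CC(c1ccc(cc1)-c1c2cc(ccc2n(Cc2ccc(cc2)C)c(n1)=O)OC[C:4]#[CH:7])C.c1(ccc(F)cc1)C[N:2]=[N+:3]=[N-:6]>>c1(-c2nc(n(Cc3ccc(C)cc3)c3ccc(OC[c:4]4[n:2](Cc5ccc(cc5)F)[n:3][n:6][cH:7]4)cc23)=O)ccc(C(C)C)cc1`. The forecaster was shown the structures, the changing bonds, the method and the questions, and no number. As drawn, the step is a cycloaddition of an azide to a terminal alkyne that gives the 1,5-triazole.

The drawing shows the substrate carrying its alkyne at the end of a short ether chain on the fused ring system. C7 bears the alkyne hydrogen, and C4 bears the methylene group next to the ether oxygen. In the fluorobenzyl azide, N2 bears the benzylic carbon, N3 is the central nitrogen and N6 is the terminal one. C7-N6 and C4-N2 form. The product carries a new five-membered ring, and its two substituents sit on neighbouring ring atoms.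

The forecaster argued that the oxygen would give the alkyne only a mild pull, with a methylene group between them. The forecaster judged the fluorine too remote to matter. The main cost would lie in bending both the azide and the alkyne. The forecaster pictured the azide held against the large flat rings of the substrate, and it thought some of that contact would be lost at the transition state. Such a loss should push the barrier slightly above that of small model systems. Neighbouring substituents should add a small further penalty.

For the forming bonds, the forecaster expected C7-N6 to be the shorter at the transition state, with both of its ends free of groups. C4-N2 should be the longer, with both of its atoms carrying a group.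

The source of both geometries and energies is the neural network potential OrbMol v2. The potential imitates ωB97M-V/def2-TZVPD. Energies and geometries both carry a correction from a small network taught on similar steps at the potential's target DFT level. Barriers count from the partners' complex, as gas-phase electronic energy.

Overall, the step comes with an energy of reaction of -72.6 kcal/mol, between the two end minima. The climb comes out as a barrier of 21.4 kcal/mol. The blind forecast of 23.0 kcal/mol for the barrier ended up 1.6 kcal/mol too high. Only one starting arrangement and conformer of the partners was followed.

Next comes the question of how far the bonds have changed. GFN2-xTB provided the Wiberg bond orders and the charges. The two forming bonds carry a bond order of 0.29 for C7-N6 at the saddle point and a bond order of 0.24 for C4-N2. The carbon-carbon triple bond of the substrate shows a bond order of 2.58 for C7-C4. The azide chain shows a bond order of 1.48 for N2-N3 and a bond order of 2.06 for N3-N6.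

The geometry of the new ring gives C7-N6 of length 1.36 Å at the path's product end and C4-N2 measuring 1.35 Å at the product end of the path. Between the reacting atoms one finds a C7-N6 separation of 2.11 Å in the transition state. The forecast of 2.05 Å for C7-N6 came out 0.06 Å too short. For the other forming bond the figure is C4-N2 measuring 2.15 Å in the transition structure. The guess of 2.25 Å for C4-N2 came out 0.10 Å too long.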